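`C[C@@H]1[C@@H](C=O)[C@H:3]2[CH:1]=[CH:9][C@@H:2]1[N:7]=[N:5]2`

The bonds to look at in this step are C2-N7 and N5-C3: `C[C@@H]1[C@@H](C=O)[C@H:3]2[CH:1]=[CH:9][C@@H:2]1[N:7]=[N:5]2>>C[C@@H]1[C@@H](C=O)[CH:3]=[CH:1][CH:9]=[CH:2]1.[N:7]#[N:5]`. As drawn, from left to right, this step is a retro-Diels-Alder loss of dinitrogen from the bicyclic adduct of an azine and an alkene.

The reactant, `C[C@@H]1[C@@H](C=O)[C@H:3]2[CH:1]=[CH:9][C@@H:2]1[N:7]=[N:5]2`, is a six-membered carbon ring with a bridge of two nitrogen atoms across it. The bridge joins C2 through N7 and N5 to C3, and a double bond links the two nitrogens. Between C2 and C3, one side of the ring runs through C1 and C9, which share a double bond. The other side runs through two saturated carbons: the one bonded to C2 bears a methyl group, and the one bonded to C3 bears an aldehyde group. C1, C2, C3 and C9 each carry one hydrogen.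

On the product side stand two molecules: the cyclohexadiene `C[C@H]1[CH:2]=[CH:9][CH:1]=[CH:3][C@@H]1C=O` and dinitrogen, `[N:7]#[N:5]`. C2-N7 breaks. N5-C3 breaks. These two losses free the nitrogen pair from the ring, and no new bond joins atoms that were unbonded in the reactant. C3-C1 rises to a double bond. C2-C9 rises to a double bond. C1-C9 drops to a single bond. N7-N5 rises to a triple bond.

Electronic energies in the gas phase are used throughout; only the level of the energy changes: the geometries are those of B3LYP-D3(BJ)/def2-SVP; each reaction energy is taken between the separate, relaxed molecules of the two sides. This step's reaction energy reads -39.8 kcal/mol at M06-2X/def2-TZVP and -37.9 kcal/mol at ωB97M-V/def2-TZVP; the shift is +1.9 kcal/mol. In this class, with 538 steps counted, the same change of level shifts the reaction energy by +2.1 kcal/mol in the median, by +1.8 kcal/mol to +2.5 kcal/mol in eight of ten; this step, one of those counted, lies inside that span. As to a further step of the class, add 2.1 kcal/mol to its reaction energy at M06-2X/def2-TZVP to estimate the one at ωB97M-V/def2-TZVP, usually to within 0.4 kcal/mol, as far as that span reaches from the median; the margin is on the shift between the two levels alone, not on how accurate either level is. On this step: -39.8 kcal/mol plus 2.1 kcal/mol gives -37.7 kcal/mol, against -37.9 kcal/mol at ωB97M-V/def2-TZVP, a gap of 0.2 kcal/mol, inside the margin.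

How often such an estimate holds was counted on some computed cases of the class; for further cases it may hold less often.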